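Imagine you are the forecaster in this case. You have the structures, the bonds that change, the level and the medium, and you have no number from the calculation. Here is the step: `C1CC[C@H]([N:2]2CCN(c3ccccc3)[C@@H](C)C2)[C@H](O)C1.O=C([CH2:7][Cl:1])NC>>CNC(=O)[CH2:7][N@+:2]1([C@H]2CCCC[C@H]2O)CCN(c2ccccc2)[C@@H](C)C1.[Cl-:1]`. What happens here is a displacement of halide from an alkyl halide by a tertiary amine. Read the drawing with me. N2 is the ring nitrogen that bears the cyclohexane ring with its hydroxyl group, and the other ring nitrogen bears the phenyl group. C7 is the methylene carbon between the amide carbonyl and Cl1. N2-C7 forms and C7-Cl1 breaks.

What would you make of that? The forecaster reasoned that charge would separate in this step and that nothing but the molecules themselves would stabilise it. The forecaster expected the carbon-chlorine bond to stretch a long way before the chloride carried enough charge. The forecaster thought the amide carbonyl should activate C7. It reasoned that the hydroxyl group near N2 could reach the departing chloride and lower the energy. It judged that the groups on N2 would keep the forming bond from becoming very short. The forecaster expected that forming bond to be fairly advanced all the same. It reasoned that bringing two molecules together would add a free-energy cost on top of an electronic barrier.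

Now turn to the calculation. Both geometries and energies come from OrbMol v2 (a neural network potential). For everything below, the measure is gas-phase free energy (298 K and 1 atm, Grimme's treatment of low modes), from the isolated molecules, save where noted. How high is the climb? The calculation arrives at a barrier that comes to 36.2 kcal/mol. The blind guess of 33.0 kcal/mol for the barrier lies 3.2 kcal/mol under the calculated value. The barrier rests on one initial conformer.

What does the saddle point look like? Around C7 you find an angle N2-C7-Cl1 of 165° at the saddle. The charges and the Wiberg bond orders were computed with GFN2-xTB. Take the forming bond next. The product has N2-C7 measuring 1.50 Å at the end of the path. The optimised saddle point carries an N2-C7 bond order of 0.37 at the saddle and an N2-C7 distance of 2.04 Å at the saddle. The guess of 2.00 Å for N2-C7 is 0.04 Å shorter than the calculated value.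

And the bond to chlorine? The reactant side shows a C7-Cl1 separation of 1.79 Å in the path's first minimum. Compare the saddle point, with a C7-Cl1 bond order of 0.47 at the transition state and a C7-Cl1 distance of 2.36 Å at the transition state. The guess of 2.40 Å for C7-Cl1 is 0.04 Å longer than the calculated value. The potential was built to copy ωB97M-V with def2-TZVPD.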